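On seeing `[H]/N=C1/N=CCC1=C` and `C=C1CC1N=C=N` side by side, the forecaster thought of a ring contraction. A five-membered ring is drawn on the left, a three-membered ring on the right. The labelled reaction is `[H]/N=[C:7]1/[N:6]=[CH:2]C[C:1]1=C>>C=[C:1]1C[CH:2]1[N:6]=[C:7]=N`. C7-C1 breaks and C1-C2 forms. The atom C1 thereby leaves C7 and ends up on C2, with N6 standing between these two carbons.

What would somebody with the structures alone make of this? The forecaster pictured a shift of carbon across three atoms. It reasoned that the small ring would force an orbitally awkward geometry on such a shift. The forecaster argued that this should make the climb costly. It thought that the methylene group on C1 would support that atom as its old bond opened. The forecaster judged that the growing cumulated unit on C7 and N6 should take up electrons at the other end. It reasoned that building the three-membered ring would cost energy, and that the new cumulated unit would pay back only part of it. The forecaster weighed these effects against each other and expected a barrier that was high but softened by the two kinds of support. The forecaster inferred that the saddle point should therefore lie late. Both changing bonds were expected to be stretched at that point, and the breaking one was expected to be the longer of the two.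

Now to the calculation. What has to be known before anything else? The geometry of the saddle point, where the reacting atoms C1, C2, N6 and C7 make up a ring of four atoms. How close has C1 come to C2 there? The optimised structure has a C1-C2 distance of 1.73 Å at the transition state. For scale, the finished ring bond shows a C1-C2 distance of 1.47 Å at the product end of the path. On this distance, the blind forecast of 2.10 Å for C1-C2 at the transition state is 0.37 Å longer than the calculated value.

The next thing to ask is how long the old bond has become. The path starts with a C7-C1 distance of 1.51 Å at the reactant end of the path. At the top of the path the same pair of atoms shows a C7-C1 distance of 1.93 Å at the transition state. The forecast of 2.15 Å for C7-C1 is 0.22 Å longer than the calculated value.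

Lengths alone say little about how much bonding is left, and a second measure is needed. A word on definitions: bond orders are Wiberg bond orders in the IAO basis and charges are IAO charges, at B3LYP-D3(BJ)/def2-SVP. The computed saddle point carries a bond order of 0.57 for C1-C2 at the transition state and a bond order of 0.46 for C7-C1. The two bonds at N6 take part as well, with a bond order of 1.46 for C7-N6 and a bond order of 1.22 for C2-N6. Do the charges move along the way? C7 bears 0.24 e on C7 at the reactant end of the path and then 0.29 e on C7 at the transition state. C1 bears -0.03 e on C1 at the reactant end of the path and then -0.08 e on C1 at the transition state.

How far along its course does all this place the saddle point? In terms of bond order, C1-C2 has covered 58% of the way to its product bond order, and C7-C1 has covered 55% of the way to its product bond order. As one figure, on average the two forming and breaking bonds stand at 57% of their change in bond order. Where the saddle point sits is then answered: the blind forecast that the transition state would be late does not hold: this is a central transition state. As for the form of the path, the path has a single stage.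

What remains is the energy, and that needs a convention: the level is M06-2X/def2-TZVP//B3LYP-D3(BJ)/def2-SVP in the gas phase and the energies are given in electronic energy, unless something else is named; a barrier is counted from the minimum at the reactant end of the path. Between its two ends the step has a reaction energy of 30.2 kcal/mol in electronic energy between the minima at the two ends of the path at M06-2X/def2-TZVP//B3LYP-D3(BJ)/def2-SVP in the gas phase. How high is the climb? The calculation finds a barrier of 85.4 kcal/mol in electronic energy above the minimum at the reactant end of the path at M06-2X/def2-TZVP//B3LYP-D3(BJ)/def2-SVP in the gas phase. Set against that number, the blind forecast of 48.0 kcal/mol for the barrier in electronic energy above the minimum at the reactant end of the path at M06-2X/def2-TZVP//B3LYP-D3(BJ)/def2-SVP in the gas phase lies 37.4 kcal/mol under the calculated value.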